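On seeing `CC(=O)[CH:8]=[N+:1]=[N-:2].CCO[C:5]1=[CH:9]CCC1>>CCO[C@@:5]12CCC[C@@H:9]1[C@@H:8](C(C)=O)[N:1]=[N:2]2`, the forecaster thought of a push-pull match between the two molecules. As drawn, from left to right, this step is a 1,3-dipolar cycloaddition of a diazo compound to an alkene. Partner A is `CC(=O)[CH:8]=[N+:1]=[N-:2]`, which bears N1, N2 and C8, and partner B is `CCO[C:5]1=[CH:9]CCC1`, which bears C5 and C9. In partner A, C8 bears an acetyl group and is joined to N1, which is joined to N2. In partner B, C5 bears the ethoxy group and is double bonded to C9 inside a ring of five carbons. Two bonds form, C8-C9 and N2-C5, and the new ring holds C8, N1, N2, C5 and C9. It shares C5 and C9 with the carbocycle, and C8-N1 and C9-C5 each drop to a single bond.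

The forecaster reasoned that the acetyl group would draw electron density out of the diazo unit, and so mistook C8 for the electrophilic end, which in a diazo compound is normally the terminal nitrogen, N2. The ethoxy group was thought to build up electron density on C9, the carbon remote from oxygen. The forecaster inferred that donation from C9 into C8 should be the main interaction. The forecaster concluded that C8-C9 should be well developed at the saddle point. N2-C5 was thought to stay long there and to close onto the oxygen-bearing and more substituted carbon C5 further along the path. For the height of the climb, the forecaster judged that the donor-acceptor pairing would lower the cost. It expected the trisubstituted alkene and the new quaternary centre at C5 to add resistance. It also expected the ethoxy group to twist somewhat out of conjugation as C5 pyramidalized. The forecaster argued that the ring would still be open at the saddle point and that the structure would therefore sit early on the path.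

The energies come now, and for all of them the level is ωB97M-V/def2-TZVP//B3LYP-D3(BJ)/def2-SVP in the gas phase, the energies are given in electronic energy and a barrier is counted from the separated molecules, unless something else is named. The path has a single stage. The step as a whole comes with a reaction energy that comes to -32.4 kcal/mol in electronic energy between the separate, relaxed molecules of the two sides at ωB97M-V/def2-TZVP//B3LYP-D3(BJ)/def2-SVP in the gas phase. Reaching the saddle point costs each partner energy of deformation, and the contact between them pays part of it back. The electronic distortion energy of partner A at B3LYP-D3(BJ)/def2-SVP in the gas phase, 25.3 kcal/mol, is larger than that of partner B, 12.4 kcal/mol. The 25.3 kcal/mol of electronic energy to distort partner A, the 12.4 kcal/mol of electronic energy to distort partner B and the electronic interaction energy of -21.0 kcal/mol between them add up to the barrier of 16.7 kcal/mol in electronic energy above the separated molecules at B3LYP-D3(BJ)/def2-SVP in the gas phase. Functional and basis set enter the height of the climb as well. With the saddle point and the minima on both sides kept as optimised at B3LYP-D3(BJ)/def2-SVP, the barrier in electronic energy above the separated molecules in the gas phase comes to 16.7 kcal/mol at B3LYP-D3(BJ)/def2-SVP, 20.6 kcal/mol at B3LYP-D3(BJ)/def2-TZVP, 20.2 kcal/mol at PBE0-D3(BJ)/def2-TZVP, 20.1 kcal/mol at ωB97X-D/def2-SVP and 21.9 kcal/mol at ωB97M-V/def2-TZVP. The blind forecast of 16.0 kcal/mol for the barrier in electronic energy above the separated molecules at ωB97M-V/def2-TZVP//B3LYP-D3(BJ)/def2-SVP in the gas phase was 5.9 kcal/mol too low.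

The geometry of the saddle point is next. The reacting atoms form a ring of five atoms, and the acetyl group on this path is s-trans. The optimised structure has a single imaginary frequency of 478i cm-1. In that motion, C8-C9 makes up 62% of the stretching of the two forming bonds in the imaginary mode, and N2-C5 makes up 38% of the stretching of the two forming bonds in the imaginary mode. The carbon-carbon contact between the partners comes to a C8-C9 distance of 2.21 Å at the transition state. The forecast of 2.20 Å for C8-C9 was 0.01 Å too short, which counts as a hit. On the other side of the ring, the contact between nitrogen and carbon comes to an N2-C5 distance of 2.27 Å. The forecast of 2.80 Å for N2-C5 was 0.53 Å too long. The finished ring has a C8-C9 distance of 1.54 Å at the product end of the path and an N2-C5 distance of 1.50 Å.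

The remaining question concerns the electrons shared along these contacts. In the bonding analysis, by bond order is meant the Wiberg bond order in the IAO basis, by charge the IAO charge, at B3LYP-D3(BJ)/def2-SVP. The new contacts show C8-C9 with a bond order of 0.36 at the transition state and N2-C5 with a bond order of 0.29. Among the bonds already present in the partners stand C8-N1 with a bond order of 1.23, C9-C5 with a bond order of 1.43 and N1-N2 with a bond order of 2.22. Measured against the whole path, C8-C9 has made 37% of its change in bond order, and N2-C5 has made 31% of its change in bond order. The two forming bonds have made 34% of their change in bond order on average, and the structure has a synchronicity of 0.92 at the transition state. The blind forecast that the transition state would be early holds: the saddle point is early.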